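`C=C[C:9]#[N+:5][O-:1].O=C1CC[CH:8]=[C:2]1Br`

On C9 of `C=C[C:9]#[N+:5][O-:1]` sits a vinyl group, and this carbon is joined by a triple bond to N5, which carries the formal positive charge and is bonded in turn to O1, which carries the formal negative charge. The reacting part of this molecule is the chain C9, N5, O1, and its two end atoms, C9 and O1, are the sites of attachment. The other reactant, `O=C1CC[CH:8]=[C:2]1Br`, is a ketone built on a ring of five carbon atoms. Its ring double bond joins C8 and C2. C2 carries a bromine atom and is bonded directly to the carbonyl carbon; C8 carries a hydrogen atom and is bonded to a ring methylene group. A second methylene group links that one to the carbonyl carbon. In the reaction, C9-C8 forms and O1-C2 forms in the same step, while C9-N5 drops to a double bond and C8-C2 drops to a single bond. The carbon end of the chain attaches to the hydrogen-bearing alkene carbon, and the oxygen end attaches to the bromine-bearing one. The product, `C=C[C:9]1=[N:5][O:1][C@:2]2(Br)C(=O)CC[C@H:8]12`, contains a new ring of five atoms, an isoxazoline made up of C9, N5, O1, C2 and C8, and this ring is fused to the carbocycle through C2 and C8. The vinyl group remains on C9, which is now a ring carbon double-bonded to N5. The bromine atom remains on C2, which also holds O1, C8 and the carbonyl carbon. C8 keeps its hydrogen atom and now holds C9 as well. The carbonyl group and the two methylene groups remain in the carbocycle, and C2 and C8 are drawn as stereocentres. As drawn, this reaction is a 1,3-dipolar cycloaddition of a nitrile oxide to an alkene; a card of that class is counted over 34 such reactions that we have computed ourselves, each with a path that joins its two ends; all of them pair a nitrile oxide with a cyclic enone, come from parent structures in which the group on the nitrile oxide's carbon and the group on the double-bond carbon beside the carbonyl carbon of the cyclopentenone are varied, and have 10 to 12 non-hydrogen atoms in all. Energies are electronic energies at ωB97M-V/def2-TZVP//B3LYP-D3(BJ)/def2-SVP in the gas phase; a barrier counts from the separated molecules. From 8.8 kcal/mol to 15.0 kcal/mol run the middle eight tenths of the card's barriers; the median of all is 12.2 kcal/mol. Tried on its own members, each left out in turn, the median of the others misses the calculated barrier by 2.3 kcal/mol on the mean; 41% of these estimates lie within two kcal/mol. The card's estimate for this reaction, made without it, comes to 12.0 kcal/mol. Computed for this reaction itself, the barrier is 14.1 kcal/mol. Among the card's barriers this one lies inside the span that holds eight of ten. At 2.1 kcal/mol too low, the estimate's miss is about as large as the card's mean error of 2.3 kcal/mol. At the saddle point, C9-C8 measures 2.11 Å to 2.26 Å in eight of ten of the card's reactions, 2.21 Å by the card's estimate and 2.11 Å in the calculation; O1-C2 measures 2.16 Å to 2.56 Å in eight of ten of the card's reactions, 2.30 Å by the card's estimate and 2.46 Å in the calculation. As judged by how far its bonds have changed, the saddle point is early.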